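`CN1[CH2:8][C:9](c2cc(F)cc(F)c2)=[C:7](C)[CH2:1]1`

Trust the drawing before anything else. C9 carries a difluorophenyl group and C7 carries a methyl group, and a double bond joins these two ring carbons. C8 and C1 flank the ring nitrogen, which bears a methyl group of its own. H8 sits on C8 and H1 sits on C1. The step as drawn is `CN1[CH2:8][C:9](c2cc(F)cc(F)c2)=[C:7](C)[CH2:1]1>>Cn1[cH:8][c:9](-c2cc(F)cc(F)c2)[c:7](C)[cH:1]1.[H][H]`.

As drawn, from left to right, this step is a loss of dihydrogen from a five-membered ring (a 1,4-elimination across the ring).

The ring keeps its five atoms on the right of the arrow. H8-C8 and C1-H1 break, and H8-H1 forms. In the ring, C8-C9 and C7-C1 gain double-bond character, and C9-C7 drops to a single bond.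

The forecaster reasoned that the new H8-H1 bond would be far weaker than the two carbon-hydrogen bonds breaking at the transition state. It expected that cost to set the barrier, and it thought the nitrogen lone pair should pull the barrier down somewhat. The forecaster mistakenly reasoned that the difluorophenyl group on C9 could delocalise whatever develops as H8-C8 breaks, but C9 is the middle carbon of the allyl unit, so a charge or radical on C8 cannot spread into that group. It expected H8-C8 to change before C1-H1. The forecaster assumed a strongly exothermic step and reasoned that the transition state should not be late. It argued that the cost of assembling H8-H1 should keep that point near the middle, so it judged the transition state central. It expected one continuous rise and fall with no plateau, which would mean a single stage.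

What follows is electronic energy at B3LYP-D3(BJ)/def2-SVP in the gas phase wherever nothing else is named, with each barrier counted from the minimum at the reactant end of the path. Bond orders are Wiberg bond orders in the IAO basis and charges are IAO charges.

How much of H8-H1 stands on the way up? At 26% of the stretch of the path in which the bonds change the electronic energy at B3LYP-D3(BJ)/def2-SVP in the gas phase is 42.7 kcal/mol above the minimum at the reactant end of the path, with H8-H1 at 1.28 Å (bond order 0.24), H8-C8 at 1.40 Å (0.64), C1-H1 at 1.42 Å (0.62).

Where does the saddle point lie? The transition state comes at 36% of the stretch of the path in which the bonds change. The blind forecast that the transition state would be central holds: judged by how far the bond changes have come, the transition state is central.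

And how high is it? The climb comes out as a 45.5 kcal/mol barrier in electronic energy above the minimum at the reactant end of the path at B3LYP-D3(BJ)/def2-SVP in the gas phase. Beside it stands a 48.1 kcal/mol barrier in electronic energy above the minimum at the reactant end of the path at ωB97M-V/def2-TZVP//B3LYP-D3(BJ)/def2-SVP in the gas phase. The blind forecast of 42.0 kcal/mol for the barrier in electronic energy above the minimum at the reactant end of the path at B3LYP-D3(BJ)/def2-SVP in the gas phase came out 3.5 kcal/mol too low.

Do C1-H1 and H8-C8 really move one after the other? The blind forecast that H8-C8 would change before C1-H1 along the path does not hold: along the path C1-H1 and H8-C8 change together. C1-H1 and H8-C8 are about equally far along at the transition state.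

And what of C1-H1 beside H8-H1? Along the path C1-H1 and H8-H1 change together.

On the far side of the saddle point, what remains of H8-C8 and C1-H1? At 99% of the stretch of the path in which the bonds change the electronic energy at B3LYP-D3(BJ)/def2-SVP in the gas phase is 15.4 kcal/mol above the minimum at the reactant end of the path, with H8-H1 at 0.77 Å (bond order 0.93), H8-C8 at 2.14 Å (0.04), C1-H1 at 2.15 Å (0.04).

At 99% of that stretch the path is not yet at its end: the energy there lies 11.3 kcal/mol above the minimum at the product end of the path. The calculation finds a 4.1 kcal/mol reaction energy in electronic energy between the minima at the two ends of the path at B3LYP-D3(BJ)/def2-SVP in the gas phase. The forecaster's assumption of a strongly exothermic step does not hold at this level: between those minima the step is uphill.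

Is there a pause anywhere along the path? The blind forecast that the path would run in one stage holds: along the path the bonds change in one stage.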